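In `C[N+:8](C)(C)[N-:4][C:5](=[O:2])[c:7]1cccnc1>>C[N:8](C)C.c1cnc[c:7]([N:4]=[C:5]=[O:2])c1`, C7-N4 is the bond to be made, and C7-C5 and N4-N8 are the bonds to be broken.

As drawn, from left to right, this step is a Curtius-type rearrangement of an N-acyl aminimide, the carbon group passing from the acyl carbon to nitrogen as the tertiary amine leaves.

What is the reactant? `C[N+:8](C)(C)[N-:4][C:5](=[O:2])[c:7]1cccnc1` is one molecule with a formal charge on each of two neighbouring nitrogens. The reacting atoms stand in an open chain, N8, N4, C5, C7. N8 bears three methyl groups and the positive charge. N4 bears the negative charge and is bonded to N8 and to the acyl carbon C5.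

What sits at the carbon end of that chain? C5 carries the carbonyl oxygen O2 and is bonded to C7. C7 is a carbon of a pyridine ring, and one ring carbon stands between C7 and the ring nitrogen. The ring bears no other group.

What comes out? There are two molecules, each free of formal charges. Trimethylamine, `C[N:8](C)C`, holds N8 with its three methyl groups. The other molecule, `[O:2]=[C:5]=[N:4][c:7]1cccnc1`, is an isocyanate. Its new bond is C7-N4, and C5-N4 rises to a double bond. N4 now bears the ring carbon C7 and C5, and C5 bears N4 and O2.

The class here is one where one molecule passes through the saddle point; the barriers stand above the reactant at its lowest located minimum, and B3LYP-D3(BJ)/def2-SVP supplied energies, geometries and harmonic frequencies, for an ideal gas at 298.15 K and 1 atm. To the electronic barrier are added the changes in zero-point energy and thermal enthalpy and the entropy term, which is minus the temperature times the change in entropy. In free energy the barrier of this step reads 30.4 kcal/mol, in electronic energy 36.2 kcal/mol: they differ by the correction, -5.8 kcal/mol. 33 of this class's steps give a median correction of -5.8 kcal/mol; their middle four fifths span -6.1 kcal/mol to -5.3 kcal/mol; the step told here lies inside that range. To estimate a further step of this class, take 5.8 kcal/mol off its electronic barrier and expect to be within 0.5 kcal/mol, as for at least four in five counted steps. On this step the rule predicts 30.4 kcal/mol, the calculation finds 30.4 kcal/mol, 0.0 kcal/mol away, inside the margin.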